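`C[Si](C)(C)[N:4]=[N+:2]=[N-:3].c1coc([C:6]#[CH:1])n1`

Student: What happens, bond by bond, when these two molecules join?

Tutor: Start with the ring of five atoms in which the bonds change, N4, N2, N3, C6 and C1, and find them in the reaction as drawn: `C[Si](C)(C)[N:4]=[N+:2]=[N-:3].c1coc([C:6]#[CH:1])n1>>C[Si](C)(C)[n:4]1[n:2][n:3][c:6](-c2ncco2)[cH:1]1`. As drawn, from left to right, this step is a 1,3-dipolar cycloaddition of an azide to an alkyne.

Take the left-hand molecule slowly. The silicon atom, with its three methyl groups, is bonded to N4. N2 stands in the middle of the nitrogen chain and carries the formal positive charge, and N3 sits at the open end of the chain with the formal negative charge. Now the right-hand molecule. C1 is the end of the triple bond and carries the hydrogen, and C6 is the other end of that triple bond, joined to the oxazole ring.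

Then look across the arrow. The nitrogen chain is open on the left, and on the right its two ends are tied to the two carbon atoms. N4 is bonded to C1 and N3 is bonded to C6, so a ring closes. The silicon group still stands on N4, and the oxazole ring still stands on C6. So N4-C1 and N3-C6 are the two bonds that form. N4-N2, N2-N3 and C1-C6 remain as edges of the new ring.

Two conventions will serve us for the walk along the path. Unless the sentence names something else, read every energy as electronic energy at B3LYP-D3(BJ)/def2-SVP in the gas phase and every barrier as measured from the complex of the two partners. Bond orders are Wiberg bond orders in the IAO basis and charges are IAO charges.

Take the atom pairs N4 with C1 and N3 with C6, as the calculation has them: at 3% of the stretch of the path in which the bonds change, the electronic energy at B3LYP-D3(BJ)/def2-SVP in the gas phase is 17.7 kcal/mol above the complex of the two partners, with N4-C1 at 2.39 Å (bond order 0.09), N3-C6 at 2.60 Å (0.06).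

Where does the transition state lie on this path? The transition state comes at 33% of the stretch of the path in which the bonds change.

How high does it stand? The calculation gives a 24.2 kcal/mol barrier at B3LYP-D3(BJ)/def2-SVP in the gas phase, in electronic energy, above the complex of the two partners, with a 26.5 kcal/mol barrier at ωB97M-V/def2-TZVP//B3LYP-D3(BJ)/def2-SVP in the gas phase, in electronic energy, above the complex of the two partners right beside it.

How far have N4-C1 and N3-C6 come at the transition state? The two forming bonds have made 23% of their change in bond order at the transition state, on average: by that measure (under 40% early, over 60% late) it is early; where it lies on the way, in per cent of the stretch, is another measure. The path runs in one stage.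

Go on along the path and look again at N4-C1 and N3-C6: at 99% of the stretch of the path in which the bonds change, the electronic energy at B3LYP-D3(BJ)/def2-SVP in the gas phase is 43.5 kcal/mol below the complex of the two partners, with N4-C1 at 1.42 Å (bond order 1.24), N3-C6 at 1.46 Å (1.21). From the point at 99% of that stretch the energy has 18.8 kcal/mol yet to fall to the minimum at the product end of the path. In the calculation the step has a -62.3 kcal/mol reaction energy at B3LYP-D3(BJ)/def2-SVP in the gas phase, in electronic energy, between the minima at the two ends of the path.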